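`C[C@@H:9]1[CH:8]=[C:4](OC(F)(F)F)[O:2]1>>C/[CH:9]=[CH:8]/[C:4](OC(F)(F)F)=[O:2]`

`C[Si](C)(C)C[C:4]1=[CH:8][C@H:9](C)[O:2]1>>C[Si](C)(C)C[C:4](/[CH:8]=[CH:9]/C)=[O:2]`

The two reactions shown share their class: either one, taken from left to right as drawn, is a four-electron ring opening of a 2H-oxete.

In both reactions the same four atoms, O2, C4, C8 and C9, carry every drawn change of bonds. Each left-hand side is a four-membered ring closed by these atoms, with a double bond between C4 and C8 and a methyl group on the ring carbon C9, a stereocentre. Each right-hand side is an open chain, with a carbonyl group at C4 and an alkene between C8 and C9, drawn trans; for the trifluoromethoxy member this chain is an ester, for the (trimethylsilyl)methyl member a ketone. O2-C9 breaks, and the ring is gone with it. O2-C4 rises to a double bond, as does C8-C9, while C4-C8 drops to a single bond. The one group changed is the substituent on C4: the trifluoromethoxy member has a trifluoromethoxy group, bound through its oxygen, and the (trimethylsilyl)methyl member a (trimethylsilyl)methyl group, bound through its methylene carbon. On each side this group stands on C4 itself, an atom whose bonds change, next to O2 and C8 and two bonds from C9. C4 is an alkene carbon of the ring on the left-hand side and the carbonyl carbon on the right-hand side.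

Neither kind of energy has structures of its own: structures and harmonic frequencies are those of B3LYP-D3(BJ)/def2-SVP; one definition serves both members: right-hand side less left-hand side, taken between the reactant and the product, each at its lowest located minimum; only the kind of energy changes; level and medium stay B3LYP-D3(BJ)/def2-SVP and the gas phase; reaction energies are ranked with their signs, the more negative being the lower, and not ranked at 1.0 kcal/mol or less apart; in the free energies the temperature is 298.15 K and each molecule is an ideal gas at 1 atm.

In electronic energy the trifluoromethoxy member shows a reaction energy of -41.3 kcal/mol, the (trimethylsilyl)methyl member one of -28.2 kcal/mol; the difference comes to 13.1 kcal/mol, and the lower value belongs to the trifluoromethoxy member.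

The trifluoromethoxy member has a reaction energy of -42.1 kcal/mol in free energy, the (trimethylsilyl)methyl member one of -29.3 kcal/mol; the two differ by 12.8 kcal/mol, with the trifluoromethoxy member the lower.

On paper, the (trimethylsilyl)methyl member's reaction forwards and the trifluoromethoxy member's backwards add up to an exchange, whose energy is the (trimethylsilyl)methyl member's reaction energy less the trifluoromethoxy member's.

From electronic energy to free energy, -0.8 kcal/mol is the shift of the trifluoromethoxy member's reaction energy and -1.1 kcal/mol that of the (trimethylsilyl)methyl member's; the difference reads +13.1 kcal/mol in electronic energy and +12.8 kcal/mol in free energy and so changes by 0.3 kcal/mol.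

In this class, where 368 pairs of 264 reactions are counted, the median sizes are 1.4 kcal/mol for the shift of a reaction energy and 0.4 kcal/mol for the change of a difference; in eight pairs out of ten the change stays at 0.7 kcal/mol or less; of 303 pairs with a lower member in electronic energy, that member is still the lower in free energy in 290, the other one in none, and the call is too close in 13; this pair is part of that count.

In the case of one more pair from this class, the difference in free energy can be put equal to the one in electronic energy, a rule that is off by 0.7 kcal/mol or less eight times out of ten; of the 303 ranked pairs the ranking survives in 290; single reaction energies are shifted at least twice as much, 1.4 kcal/mol against 0.4 kcal/mol in the median; whether the harmonic treatment is right in itself, these counts do not say.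

This pair's own difference changes by 0.3 kcal/mol between the two settings, within the rule's 0.7 kcal/mol; the ranking is the same both times: the trifluoromethoxy member lies lower in electronic energy and in free energy.

How often such an estimate holds was counted on some computed cases of the class; for further cases it may hold less often.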